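The dipole `C[N+:1](=[CH2:4])[N-:7]C(=O)C(F)(F)F` has a trifluoroacetyl group on N7, a methyl group on N1 and a bare methylene end at C4. The alkene `COC(=O)O[CH:5]=[CH2:9]` carries a methoxycarbonyloxy group on C5, bound through oxygen, and C9 is a bare methylene end. Its counterpart `C1CC1[CH:5]=[CH2:9]` has a cyclopropyl ring on C5 instead.

The methoxycarbonyloxy member is drawn as `C[N+:1](=[CH2:4])[N-:7]C(=O)C(F)(F)F.COC(=O)O[CH:5]=[CH2:9]>>COC(=O)O[C@H:5]1[N:7](C(=O)C(F)(F)F)[N:1](C)[CH2:4][CH2:9]1`. C4-C9 forms and N7-C5 forms, closing the ring. C4-N1 drops to a single bond, and so does C9-C5. The dipole stays the same in both members, and the group that varies stands on C5, an atom that gains a bond.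

What should that group do to the barrier? The forecaster reasoned that the acyl group on N7 would make the dipole the electrophile and the alkene the nucleophile. It reasoned that anything stabilising positive charge at C5 should bring the barrier down. The cyclopropyl ring should stabilise a neighbouring cationic centre through its bent bonds. The oxygen on C5 would donate its lone pairs, though the attached carbonyl should drain some of that donation. The forecaster judged the oxygen somewhat the better donor. It expected the methoxycarbonyloxy member to have the lower barrier, and it guessed a size for the gap.

The level is ωB97M-V/def2-TZVP//B3LYP-D3(BJ)/def2-SVP in the gas phase, the energies are given in electronic energy and a barrier is counted from the separated molecules, unless something else is named. The blind forecast that the methoxycarbonyloxy member would have the lower barrier does not hold: the barrier in electronic energy above the separated molecules at ωB97M-V/def2-TZVP//B3LYP-D3(BJ)/def2-SVP in the gas phase for the methoxycarbonyloxy member, 9.7 kcal/mol, is higher than that for the cyclopropyl member, 8.2 kcal/mol. On the size of the gap, the blind forecast of 1.5 kcal/mol for the gap by which the methoxycarbonyloxy member would lie below the other, both barriers taken in electronic energy above the separated molecules at ωB97M-V/def2-TZVP//B3LYP-D3(BJ)/def2-SVP in the gas phase, came out 3.0 kcal/mol too large.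

From one member to the other, the barrier in electronic energy above the separated molecules at ωB97M-V/def2-TZVP//B3LYP-D3(BJ)/def2-SVP in the gas phase of the methoxycarbonyloxy member lies 1.5 kcal/mol above that of the cyclopropyl member.

What differs at the two transition states? The varied group stands on C5. The bond to ask about is the one that C5 is making, N7-C5. N7-C5 at the transition state of the cyclopropyl member, 2.44 Å, is longer than that bond at the transition state of the methoxycarbonyloxy member, 2.32 Å.

Then comes C4-C9, joining the two methylene ends. The bond orders are of Wiberg's kind, in the IAO basis, at B3LYP-D3(BJ)/def2-SVP. The two members are about the same in the C4-C9 distance and the mean share of their change in bond order that the two forming bonds have made, all at the transition state.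

How evenly do the two forming bonds change? The synchronicity at the transition state of the cyclopropyl member, 0.68, is smaller than that at the transition state of the methoxycarbonyloxy member, 0.75. At the transition state of the cyclopropyl member, N7-C5 is less advanced than C4-C9. Along the path, the transition state is early in both members.

Where does the step end? The reaction energy in electronic energy between the separate, relaxed molecules of the two sides at ωB97M-V/def2-TZVP//B3LYP-D3(BJ)/def2-SVP in the gas phase for the methoxycarbonyloxy member, -48.5 kcal/mol, is lower than that for the cyclopropyl member, -45.9 kcal/mol.

The geometry optimisations carry barriers of their own, and the barrier in electronic energy above the separated molecules at B3LYP-D3(BJ)/def2-SVP in the gas phase for the cyclopropyl member, 1.5 kcal/mol, and that for the methoxycarbonyloxy member, 2.1 kcal/mol, are about the same.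

Does the N7-C5 distance go with the barrier in this pair?

In this pair the lower barrier in electronic energy above the separated molecules at ωB97M-V/def2-TZVP//B3LYP-D3(BJ)/def2-SVP in the gas phase goes with the longer N7-C5 distance at the transition state.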